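How high is the barrier of the step `Fc1ccc([C:6]#[N+:7][CH2-:9])cc1.CC(C)[C:2]#[CH:3]>>CC(C)[C:2]1=[CH:3][C:6](c2ccc(F)cc2)=[N:7][CH2:9]1`, and how far does that number differ from one level of theory to another on a single set of optimised structures?

Two bonds have to be made, C6-C3 and C9-C2, and no bond has to be broken outright. Both new bonds join the ends of the three-atom chain C6, N7, C9 to the two carbons of the alkyne. C6 carries the fluorophenyl group and bonds to C3, the alkyne carbon that bears hydrogen. C9, the methylene end with the formal negative charge, bonds to C2, the alkyne carbon that bears the isopropyl group. C3-C2 is drawn as a triple bond on the left and as a double bond on the right. The carbon-nitrogen triple bond of the other reactant likewise appears as a double bond in the product, and the formal charges on N7 and C9 are gone. The product as drawn holds a five-membered ring of C2, C3, C6, N7 and C9. The step drawn here, read from left to right, is a 1,3-dipolar cycloaddition of a nitrile ylide to an alkyne.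

The saddle point and the minima on both sides were optimised at B3LYP-D3(BJ)/def2-SVP in the gas phase. The levels PBE0-D3(BJ)/def2-SVP and M06-2X/6-31G(d) enter as single points on those structures. Two questions are open. What does going to another level do to the barrier? And how high is the barrier at each level? Unless something else is named, an energy here is an electronic energy at B3LYP-D3(BJ)/def2-SVP in the gas phase and a barrier is counted from the separated molecules.

The shift comes first. In the calculation, set against B3LYP-D3(BJ)/def2-SVP, PBE0-D3(BJ)/def2-SVP//B3LYP-D3(BJ)/def2-SVP moves the barrier, counted from the separated molecules, by 0.8 kcal/mol: the two values count as about the same; both barriers are in electronic energy in the gas phase. The barriers themselves stand in the same order of levels, beginning with the level of the geometry. The step has a barrier of 7.2 kcal/mol at B3LYP-D3(BJ)/def2-SVP in the gas phase, in electronic energy, above the separated molecules. Next comes a barrier of 6.4 kcal/mol at PBE0-D3(BJ)/def2-SVP//B3LYP-D3(BJ)/def2-SVP in the gas phase, in electronic energy, above the separated molecules. The third value is a barrier of 8.2 kcal/mol at M06-2X/6-31G(d)//B3LYP-D3(BJ)/def2-SVP in the gas phase, in electronic energy, above the separated molecules.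

One question remains: what lies between the separate reactants and the ring at these levels? The computed step has a -93.3 kcal/mol reaction energy at B3LYP-D3(BJ)/def2-SVP in the gas phase, in electronic energy, between the separate, relaxed molecules of the two sides. Next comes a -104.1 kcal/mol reaction energy at PBE0-D3(BJ)/def2-SVP//B3LYP-D3(BJ)/def2-SVP in the gas phase, in electronic energy, between the separate, relaxed molecules of the two sides. The third value is a -99.3 kcal/mol reaction energy at M06-2X/6-31G(d)//B3LYP-D3(BJ)/def2-SVP in the gas phase, in electronic energy, between the separate, relaxed molecules of the two sides.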